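Five atoms form the ring at the transition state of `CC(=O)[C:9](=[CH2:6])[CH2:5][O:1][S@:3](=O)C(C)(C)C>>CC(=O)[C:9]([CH2:6][S:3](=O)(C(C)(C)C)=[O:1])=[CH2:5]`: S3, O1, C5, C9 and C6. The step drawn here, read from left to right, is a [2,3] rearrangement of an allyl sulfinate to an allyl sulfone.

In the reactant, O1 links S3 to the methylene carbon C5, and C5 is bonded to C9. C9 carries the acetyl group and a double bond to the methylene end C6. S3 carries a tert-butyl group and a second oxygen, which takes no part in the ring. Reading across to the product, C6-S3 is the new bond and C5-O1 breaks, so one bond forms and one breaks. C6-C9 drops to a single bond, C9-C5 rises to a double bond, and O1-S3 gains double-bond character. Sulfur ends with two oxygens and two carbons attached.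

How high is the saddle point of this rearrangement? How far does that number move when the structures stay fixed and only the level of theory changes? What does a continuum solvent do to it? And where does the step end in energy?

Before a number can answer, its terms need naming: unless something else is named, an energy here is an electronic energy at ωB97M-V/def2-TZVP on geometries from B3LYP-D3(BJ)/def2-SVP in the gas phase and a barrier is counted from the reactant at its lowest located minimum. The calculation gives the step a 29.9 kcal/mol barrier in electronic energy above the reactant at its lowest located minimum at ωB97M-V/def2-TZVP//B3LYP-D3(BJ)/def2-SVP in the gas phase.

That figure is one of several for one saddle point. The energies can be evaluated anew on unchanged structures. Keeping the structures of the saddle point and of the minima on both sides as B3LYP-D3(BJ)/def2-SVP gave them, the barrier in electronic energy above the reactant at its lowest located minimum in the gas phase is 29.9 kcal/mol at B3LYP-D3(BJ)/def2-SVP, 30.0 kcal/mol at B3LYP/6-31G(d), 23.4 kcal/mol at B3LYP-D3(BJ)/def2-TZVP and 29.9 kcal/mol at ωB97M-V/def2-TZVP. Two of these values can be read against the level that supplied the geometries. From B3LYP-D3(BJ)/def2-SVP to B3LYP/6-31G(d)//B3LYP-D3(BJ)/def2-SVP the barrier, counted from the reactant at its lowest located minimum, moves by 0.1 kcal/mol: the two values count as about the same; both barriers are in electronic energy in the gas phase. From B3LYP-D3(BJ)/def2-SVP to B3LYP-D3(BJ)/def2-TZVP//B3LYP-D3(BJ)/def2-SVP the barrier, counted from the reactant at its lowest located minimum, falls by 6.5 kcal/mol; both barriers are in electronic energy in the gas phase.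

The surrounding medium comes next. The barrier, counted from the reactant at its lowest located minimum, falls by 2.2 kcal/mol on the way from the gas phase into a conductor-like polarizable continuum model of acetonitrile, at B3LYP-D3(BJ)/def2-SVP, in electronic energy, and the barrier, counted from the reactant at its lowest located minimum, falls by 2.0 kcal/mol on the way from the gas phase into the SMD (solvation model based on density) continuum model of acetonitrile, at B3LYP-D3(BJ)/def2-SVP, in electronic energy. The other solvent has two entries of its own. The barrier, counted from the reactant at its lowest located minimum, falls by 1.2 kcal/mol on the way from the gas phase into a conductor-like polarizable continuum model of toluene, at B3LYP-D3(BJ)/def2-SVP, in electronic energy, and the barrier, counted from the reactant at its lowest located minimum, moves by 0.8 kcal/mol on the way from the gas phase into the SMD (solvation model based on density) continuum model of toluene, at B3LYP-D3(BJ)/def2-SVP, in electronic energy: the two values count as about the same.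

The path ends at the sulfone. The step has a 0.2 kcal/mol reaction energy in electronic energy between the minima at the two ends of the path at B3LYP-D3(BJ)/def2-SVP in the gas phase. It also has a -13.2 kcal/mol reaction energy in electronic energy between the minima at the two ends of the path at ωB97M-V/def2-TZVP//B3LYP-D3(BJ)/def2-SVP in the gas phase.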